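`C[Si](C)(C)C/[N:7]=[CH:3]/[CH:9]=[C:5](C)[CH3:8]>>C[Si](C)(C)C[NH:7]/[CH:3]=[CH:9]\[C:5](C)=[CH2:8]`

`C[C:5]([CH3:8])=[CH:9]/[CH:3]=[N:7]/C1CC1>>C[C:5](=[CH2:8])/[CH:9]=[CH:3]\[NH:7]C1CC1`

One class holds both reactions shown: taken from left to right as drawn, either one is a [1,5] sigmatropic shift of hydrogen from a methyl group, cis to the imine carbon and facing the lone pair of nitrogen, to the nitrogen of a 1-azadiene, giving a dienamine.

One group separates the two reactions: the substituent on N7, a (trimethylsilyl)methyl group in the (trimethylsilyl)methyl member and a cyclopropyl group in the cyclopropyl member. On the left-hand side of each stands an imine whose carbon C3 is joined to C9; C9 is doubly bonded to C5, which carries the methyl carbon C8 and a second methyl group. On the right-hand side of each stands the dienamine. The right-hand side has the H8-N7 bond, which the left-hand side lacks, and the H8-C8 bond is gone. C8-C5 rises to a double bond and C9-C3 rises to a double bond, while C5-C9 drops to a single bond and C3-N7 drops to a single bond. On both sides the changed group stands directly on N7, an atom whose bonds change, and is joined to it through one carbon atom. In the (trimethylsilyl)methyl member that atom is a methylene carbon bearing the silicon, which lies two bonds from N7. In the cyclopropyl member it is a ring carbon. The cyclopropyl group is a three-membered carbon ring.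

Either member's reaction energy is a difference between the reactant and the product, each at its lowest located minimum: right-hand side less left-hand side; reactants and products keep their gas-phase structures, and the solvent model is applied to these in a single-point calculation; neither the kind of energy nor the level changes: each number is an electronic reaction energy at B3LYP-D3(BJ)/def2-SVP; which member has the lower, that is the more negative, reaction energy is said only for differences above 1.0 kcal/mol. Taken in the gas phase, the reaction energy is 5.0 kcal/mol in the (trimethylsilyl)methyl member's case and 6.0 kcal/mol in the cyclopropyl member's; neither is named as the lower, since 1.0 kcal/mol is too close to call. In a conductor-like polarizable continuum model of toluene the reaction energy of the (trimethylsilyl)methyl member is 4.4 kcal/mol and that of the cyclopropyl member 6.3 kcal/mol: a difference of 1.9 kcal/mol, and the (trimethylsilyl)methyl member lies lower. On paper, the cyclopropyl member's reaction forwards and the (trimethylsilyl)methyl member's backwards add up to an exchange, whose energy is the cyclopropyl member's reaction energy less the (trimethylsilyl)methyl member's. As the medium changes, the (trimethylsilyl)methyl member's reaction energy shifts by -0.6 kcal/mol, the cyclopropyl member's by +0.3 kcal/mol; the difference between the two changes by 0.9 kcal/mol, from +1.0 kcal/mol to +1.9 kcal/mol. The count for this class covers 146 pairs built from 120 reactions: signs aside, the median is 0.4 kcal/mol for a reaction energy's shift and 0.5 kcal/mol for a difference's change, and 0.9 kcal/mol bounds the change in eight pairs out of ten; 95 pairs can be ranked in the gas phase, and in the conductor-like model of toluene the ranking is unchanged in 87, reversed in none and lost, as too close, in 8; this pair was itself counted for the class. In the case of one more pair from this class, take the difference as it stands in the gas phase and use that value in the conductor-like model of toluene: eight pairs out of ten stay within 0.9 kcal/mol; the ranking is kept in 87 of 95 ranked pairs; in this class one reaction energy alone shifts no more than a difference changes: 0.4 kcal/mol against 0.5 kcal/mol in the median; whether the continuum model is right in itself, these counts do not say. This pair's own difference changes by 0.9 kcal/mol between the two settings, within the rule's 0.9 kcal/mol; no ranking can be given in the gas phase; in the conductor-like model of toluene the (trimethylsilyl)methyl member is the lower.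

How often such an estimate holds was counted on some computed cases of the class; for further cases it may hold less often.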